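In `C[N:7]1[C:2](=[O:5])[C:3](=O)[C:8](Cl)=[C:1]1c1ccccc1>>C/[N:7]=[C:1](\c1ccccc1)[C:8](Cl)=[C:3]=O.[C-:2]#[O+:5]`, a methyl group sits on N7, a phenyl group on C1 and a chlorine atom on C8, and the carbonyl carbons C2 and C3 are bonded to each other. The step drawn here, read from left to right, is a loss of carbon monoxide from a pyrrole-2,3-dione to an imidoylketene. The ring of the reactant has five atoms: N7, C2, C3, C8 and C1. C2 is an amide carbonyl carbon, bonded to N7, to C3 and to O5. C3 is a ketone carbonyl carbon bonded to C2 and C8, and C8 and C1 share the double bond of the ring. Two bonds break, N7-C2 and C2-C3, and both of them are at C2. The ring opens, and C2 leaves with O5 as a separate molecule. C2-O5, a double bond in the reactant, is the triple bond of carbon monoxide in the product, drawn with a formal negative charge on C2 and a formal positive charge on O5. In the other product, N7-C1 rises to a double bond, the imine unit of the imidoylketene. C8-C1 drops to a single bond. C3-C8 rises to a double bond, and C3 is the central carbon of the ketene, doubly bonded to both C8 and its oxygen. One level serves throughout, B3LYP-D3(BJ)/def2-SVP, and the energies are electronic; each barrier stands above the reactant at its lowest located minimum; nothing was optimised in a solvent model: the gas-phase geometries are kept, and the energy in such a model is computed on them as they are. This step has a barrier of 56.3 kcal/mol in a conductor-like polarizable continuum model of acetonitrile and one of 58.1 kcal/mol in the SMD (solvation model based on density) continuum model of acetonitrile, a shift of +1.8 kcal/mol with the change of model. Across the 245 steps counted in this class, a median shift of +1.6 kcal/mol is found, and a span of +1.3 kcal/mol to +1.9 kcal/mol for eight of ten; this step, itself counted, lies within that span. As for a further step of this class, the barrier in the SMD model of acetonitrile is estimated as the one in the conductor-like model of acetonitrile plus 1.6 kcal/mol; the margin on that is 0.3 kcal/mol (so far does the span reach from its median); the margin takes up the spread of the shift: how near a continuum model comes to a real solvent is another matter. This step's barrier by the rule is 56.3 kcal/mol plus 1.6 kcal/mol, which is 57.9 kcal/mol, beside 58.1 kcal/mol computed in the SMD model of acetonitrile, and that leaves 0.2 kcal/mol, inside the margin; had nothing been added, 1.8 kcal/mol would lie between the two.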